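Two bonds have to be made in `C/[N:1]=[N+:8](\C)[N-:4]c1ccccc1.FC(F)[C:6]#[CH:2]>>C[N:1]1[N:8](C)[N:4](c2ccccc2)[C:6](C(F)F)=[CH:2]1`: N1-C2 and N4-C6. Nothing is drawn as breaking outright. The new bonds are paid for with bond order that is already there: N1-N8 drops to a single bond and C2-C6 drops to a double bond. N8-N4 is drawn as a single bond on both sides of the arrow, so the drawing alone shows no change there.

Take the partners one at a time. The first is a chain of three nitrogens. N1 carries a methyl group and is double-bonded to N8. N8 carries the second methyl group and the formal plus charge. N4 carries the phenyl group and the formal minus charge. The other partner is a terminal alkyne: C2 is the end carbon with its hydrogen, and C6 carries the difluoromethyl group.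

Which end of the alkyne meets which nitrogen? As drawn, the methyl-bearing N1 goes to the hydrogen-bearing C2, and the phenyl-bearing N4 goes to C6. N8 stays in the middle of the chain and makes no new bond. Joining both ends of the chain to the alkyne closes a ring of five atoms in the product: N1, N8, N4, C6 and C2. That ring holds three nitrogens in a row and one carbon-carbon double bond, and it puts the phenyl group and the difluoromethyl group on neighbouring atoms. Every substituent stays on the atom it started from. The formal charges on N8 and N4 are gone in the product as drawn. N1-C2 and N4-C6 belong to the same step, and at its saddle point the reacting atoms form a ring of five atoms.

Each number in a solvent rests on single points at the gas-phase geometries, in electronic energy at B3LYP-D3(BJ)/def2-SVP, and is set against the gas phase; the barrier is counted from the complex of the two partners; up to 0.5 kcal/mol counts as about the same. For this step the calculation finds a barrier of 17.7 kcal/mol in the gas phase. In acetonitrile the conductor-like model lowers the barrier by 0.1 kcal/mol and SMD lowers it by 0.3 kcal/mol: both count as about the same as in the gas phase. In toluene the conductor-like model leaves the barrier unchanged to the tenth of a kcal/mol and SMD lowers it by 0.3 kcal/mol: both count as about the same as in the gas phase. Acetonitrile and toluene leave the barrier about where the other does, 0.1 kcal/mol apart, both in the conductor-like model. Charges are IAO charges. The labelled atoms are the methyl-bearing nitrogens N1 and N8, the phenyl-bearing nitrogen N4 and the alkyne carbons C2 and C6, where N1-C2 and N4-C6 form, N1-N8 drops to a single bond and C2-C6 drops to a double bond. The labelled atoms bear 0.23 e less charge, whatever its sign, at the transition state than at the reactant end of the path. Of every 100 steps computed alike whose labelled atoms bear over 0.10 e less charge, signs aside, at the transition state, acetonitrile in the conductor-like model lowers the barrier in 31, leaves it about the same in 36 and raises it in 33: this step is one of the 36 with about the same barrier; in SMD acetonitrile leaves this step's barrier about the same.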